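Look at what is drawn: `Brc1ccc([C:4]#[N+:2][CH2-:1])cc1.[CH2:6]=[O:8]>>Brc1ccc([C:4]2=[N:2][CH2:1][O:8][CH2:6]2)cc1`. On the left, C4 carries a benzene ring with a bromine atom across the ring from it. C4 is triply bonded to N2, which bears a formal plus charge, and N2 is bonded to C1, a methylene end with a formal minus charge. The second molecule is the smallest of carbonyl compounds: C6 carries two hydrogens and is doubly bonded to O8. Partner A is `[CH2-:1][N+:2]#[C:4]c1ccc(Br)cc1`, which bears C1, N2 and C4, and partner B is `[CH2:6]=[O:8]`, which bears C6 and O8.

As drawn, from left to right, this step is a 1,3-dipolar cycloaddition of a nitrile ylide to a carbonyl group.

What has to change? Two bonds form, C4-C6 and C1-O8. The ring of the product holds five atoms: C4, N2, C1, O8 and C6. C6-O8 drops to a single bond, and N2-C4 drops to a double bond. The charges are IAO charges and the bond orders are of Wiberg's kind, in the IAO basis, at B3LYP-D3(BJ)/def2-SVP.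

Now the transition state. How long are the new bonds there? The optimised structure has lengths of 2.15 Å for C4-C6 and 2.51 Å for C1-O8 at the transition state. Compare the product, with C4-C6 at 1.52 Å at the product end of the path and C1-O8 at 1.43 Å. How far has each bond come? C4-C6 has covered 28% of the way to its product bond order at the transition state, and C1-O8 has covered 12% of the way to its product bond order. In bond orders, the bond order of C4-C6 at the transition state, 0.35, is larger than that of C1-O8, 0.14. And the bonds present from the start? The saddle point has a C6-O8 bond order of 1.67 at the transition state and a C1-N2 bond order of 1.60.

So where on the path are you? On average the two forming bonds stand at 20% of their change in bond order, and the transition state is early. Along the path the bonds change in one stage.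

Which partner gives electrons? Partner A has given up 0.26 e of charge at the transition state, and partner B has taken up 0.26 e of charge at the transition state.

Before any energies, a convention: unless something else is named, barriers are counted from the complex of the two partners and given in free energy (harmonic, 1 M), in the gas phase, at ωB97M-V/def2-TZVP//B3LYP-D3(BJ)/def2-SVP. What does it cost to bend each partner into shape? In the calculation, the electronic distortion energy of partner A at B3LYP-D3(BJ)/def2-SVP in the gas phase, 7.7 kcal/mol, is larger than that of partner B, 4.1 kcal/mol. Set beside those costs, you have an electronic interaction energy of -16.6 kcal/mol between the two distorted partners at the transition state at B3LYP-D3(BJ)/def2-SVP in the gas phase.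

How high is the climb? You are looking at a 4.9 kcal/mol barrier at ωB97M-V/def2-TZVP//B3LYP-D3(BJ)/def2-SVP in the gas phase, in free energy (harmonic, 1 M), above the complex of the two partners. And where does the step end? The computed path closes with a reaction energy of -54.1 kcal/mol at ωB97M-V/def2-TZVP//B3LYP-D3(BJ)/def2-SVP in the gas phase, in free energy (harmonic, 1 M), between the minima at the two ends of the path.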